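Question: for the fragmentation `C/[C:1](=[N:2]\O)[CH:8](O)[CH:9](N)[CH3:7]>>C/[C:1]([NH:2]O)=[CH:8]/O.N[CH:9]=[CH2:7]`, what would one forecast from the structures alone for the barrier, the changing bond lengths and the position of the transition state, and what does the calculation give?

The forecaster pictured a single cyclic event on seeing the structures. It reasoned that the hydrogen on the methyl carbon would go over to the oxime nitrogen while the carbon-carbon single bond between the two fragments gives way. The forecaster thought that six atoms and six electrons take part, and it reasoned that no polar intermediate would be needed. It expected a price for parting a carbon-carbon and a carbon-hydrogen bond in one event. The forecaster argued that the amino group would steady the positive character that it expected on its carbon as the central bond stretches. It reasoned that the hydroxyl group would support the new double bond beside it, and that the oxime nitrogen would be a willing acceptor of the hydrogen. The forecaster concluded that these groups should bring the barrier below that of a plain hydrocarbon case. For the geometry, the forecaster expected the carbon-carbon bond to be stretched but not gone. It thought that the new bond from nitrogen to hydrogen should be compact, since it judged nitrogen the better partner for the hydrogen. The forecaster inferred that the transition state would be central between the two sides.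

Now the structures themselves. The reactant is `C/[C:1](=[N:2]\O)[CH:8](O)[CH:9](N)[CH3:7]`. The products are `C/[C:1]([NH:2]O)=[CH:8]/O` and `N[CH:9]=[CH2:7]`. Between reactant and products, N2-H7 forms, C7-H7 breaks and C8-C9 breaks. In the drawn structures C9-C7 rises to a double bond, C8-C1 rises to a double bond, and C1-N2 drops to a single bond. The reacting atoms N2, H7, C7, C9, C8 and C1 form a ring of six at the saddle point.

The geometry comes next. The calculation gives, at the saddle point, lengths of 1.42 Å for N2-H7 and 1.29 Å for C7-H7 and 2.67 Å for C8-C9 at the transition state. A word on definitions: bond orders are Wiberg bond orders in the IAO basis and charges are IAO charges, at B3LYP-D3(BJ)/def2-SVP on the data set's geometries. For the two breaking bonds the calculation finds that the bond order of C7-H7 at the transition state, 0.54, is larger than that of C8-C9, 0.18. For the new bond to nitrogen it gives a bond order of 0.37 for N2-H7 at the transition state. The three bonds of the carbon and nitrogen frame show a bond order of 1.32 for C9-C7, a bond order of 1.52 for C8-C1 and a bond order of 1.26 for C1-N2. On how far each has come: N2-H7 has made 40% of its change in bond order, and C7-H7 has made 43% of its change in bond order. For the central bond, C8-C9 has made 81% of its change in bond order. Over all three, the three forming and breaking bonds have made 55% of their change in bond order on average. The calculation also gives a synchronicity of 0.76 at the transition state. The charges there show H7 with a charge of 0.19 e at the transition state, C7 with a charge of -0.44 e and N2 with a charge of -0.25 e.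

Then the energies, with their convention: unless something else is named, an energy here is an electronic energy at B3LYP-D3/TZVP in the gas phase, and a barrier is counted from the reactant as the data set optimised it on its own. The energies are the RGD1 data set's own, at B3LYP-D3/TZVP; the set assigned the saddle point to this reaction with a trained classifier and reports no path followed from it at a DFT level; bond orders and charges are ours, at B3LYP-D3(BJ)/def2-SVP on the data set's geometries. For the forward direction the calculation gives a 52.1 kcal/mol barrier in electronic energy at B3LYP-D3/TZVP in the gas phase (above the reactant as the data set optimised it on its own). Between the two sides it gives a reaction energy of 34.8 kcal/mol in electronic energy at B3LYP-D3/TZVP in the gas phase (between the molecules of the two sides, each as the data set optimised it on its own). For the way back it gives a reverse barrier in electronic energy at B3LYP-D3/TZVP in the gas phase (above the separate products, each as the data set optimised it on its own) that comes to 17.4 kcal/mol.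

The verdicts, item by item. On the barrier: the blind forecast of 41.0 kcal/mol for the barrier in electronic energy at B3LYP-D3/TZVP in the gas phase (above the reactant as the data set optimised it on its own) was 11.1 kcal/mol too low. On the new bond to nitrogen: the blind forecast of 1.35 Å for N2-H7 at the transition state was 0.07 Å too short, which counts as a hit. On the central carbon-carbon bond: the forecast of 2.15 Å for C8-C9 was 0.52 Å too short. On the position of the saddle point: the blind forecast that the transition state would be central holds: the transition state is central.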